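`CC(=O)[C:2](C)=[N+:8]=[N-:7].N#C[C:3]#[CH:6]>>CC(=O)[C@@:2]1(C)[N:8]=[N:7][C:3](C#N)=[CH:6]1`

`CC(=O)[C:2](C)=[N+:8]=[N-:7].Cl[C:3]#[CH:6]>>CC(=O)[C@@:2]1(C)[N:8]=[N:7][C:3](Cl)=[CH:6]1`

Each of the two reactions drawn here, read from left to right, is a 1,3-dipolar cycloaddition of a diazo compound to an alkyne.

The single change between the two structures is the group on C3: the cyano member has a cyano group there, bound through its carbon, and the chloro member has a chlorine atom. The diazo compound is the same in both members, a ketone whose diazo carbon C2 carries a methyl group and an acetyl group. C2 is double-bonded to N8, with N8 formally positive and the terminal N7 formally negative. The partner is a terminal alkyne: C3 and C6 are joined by a triple bond, and C6 carries hydrogen. In both members two new bonds form, C2-C6 and N7-C3, and as drawn none breaks. C2-N8 drops to a single bond, and C6-C3 becomes a double bond. The changed group sits directly on a reacting atom: C3 is one end of the new bond N7-C3. Each product is a neutral five-membered ring of C2, N8, N7, C3 and C6, with one double bond between N8 and N7 and another between C3 and C6. C2 is now a saturated ring carbon bearing the methyl and acetyl groups, and C3 keeps the cyano group or the chlorine atom.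

One set of geometries, from B3LYP-D3(BJ)/def2-SVP, serves both kinds of energy, and the harmonic frequencies come from there too; the level B3LYP-D3(BJ)/def2-SVP and the gas phase hold for every barrier here; a gap is called only where it is larger than 1.0 kcal/mol; for either member a barrier is the height above the separated molecules; a free energy here means 298.15 K and an ideal gas at 1 atm for every molecule; the free energy, unlike the electronic energy, counts that two separate molecules give up free motion to reach one saddle point. In electronic energy the barrier is 9.7 kcal/mol for the cyano member and 13.4 kcal/mol for the chloro member; between the two lies a gap of 3.7 kcal/mol, the cyano member being the lower. In free energy, the cyano member has a barrier of 21.9 kcal/mol and the chloro member one of 25.6 kcal/mol: the two lie 3.7 kcal/mol apart, and the cyano member has the lower barrier. From electronic energy to free energy the cyano member's barrier moves by +12.2 kcal/mol and the chloro member's by +12.2 kcal/mol; the gap, the chloro member's barrier less the cyano member's, stays at +3.7 kcal/mol: no move, to the tenth. Across 327 counted pairs of 313 reactions in this class, the same change of the kind of energy moves a barrier by 12.8 kcal/mol in the median and a pair's gap by 0.6 kcal/mol, sizes without sign; eight of ten gaps move by 1.1 kcal/mol or less; among the 226 pairs with a called gap in electronic energy the order is the same in free energy for 196, the other way round for none and too close to call for 30; this pair is one of those counted. Turning to a further pair of the class, take the gap in electronic energy as the estimate of the gap in free energy, usually to within 1.1 kcal/mol; against a gap's 0.6 kcal/mol, a barrier's own median move is 12.8 kcal/mol: twice as much or more; none of these numbers says how accurate the harmonic treatment is. Here the gap moves by 0.0 kcal/mol and so lies within the 1.1 kcal/mol that eight of ten keep; and the order stands: the lower barrier is the cyano member's in electronic energy and in free energy.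

How often such an estimate holds was counted on some computed cases of the class; for further cases it may hold less often.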